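`C=[C:6]=[N:8]/[N:4]=[N:2]\[C-:1]=[NH2+]`

What has to be known before a barrier is quoted? Begin with the ring of atoms in which the bonds change. At the saddle point the reacting atoms form a ring of five: C1, N2, N4, N8 and C6. The open chain `C=[C:6]=[N:8]/[N:4]=[N:2]\[C-:1]=[NH2+]` carries them in a row. C1 is the carbon drawn with a negative formal charge, next to a nitrogen drawn with a positive one, and C6 is the middle carbon of the cumulated unit at the other end of the chain. The product `C=[C:6]1[C:1](N)=[N:2][N:4]=[N:8]1` has these two carbons joined, and C1-C6 forms as the one new bond of the step. In the drawn structures C6-N8 drops to a single bond, N4-N8 rises to a double bond, N4-N2 drops to a single bond, C1-N2 rises to a double bond, and the bond from C1 to the NH2 nitrogen drops to a single bond. The methylene end on C6 and the nitrogen on C1 stay outside the ring.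

So much can be read from the drawings. How high is the climb to the saddle point, and how much does that number move when the level changes? A convention is needed before any answer: energies are given in electronic energy at B3LYP-D3(BJ)/def2-SVP in the gas phase, unless something else is named, and a barrier is counted from the minimum at the reactant end of the path. The saddle point and the minima on both sides were optimised at that level, and every other level is a single point on those geometries.

Which part of the barrier belongs to the dispersion term? The calculation gives this answer: at B3LYP-D3(BJ)/def2-SVP, in electronic energy, the D3(BJ) dispersion term moves the barrier, counted from the minimum at the reactant end of the path, by 0.7 kcal/mol, which counts as about the same.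

What happens on going to the next level by name? The calculation finds that in electronic energy in the gas phase, the change from B3LYP-D3(BJ)/def2-SVP to M06-2X/def2-TZVP//B3LYP-D3(BJ)/def2-SVP moves the barrier, counted from the minimum at the reactant end of the path, by 0.9 kcal/mol, which counts as about the same.

And the remaining level? Here the calculation finds that in electronic energy in the gas phase, the change from B3LYP-D3(BJ)/def2-SVP to ωB97M-V/def2-TZVP//B3LYP-D3(BJ)/def2-SVP lowers the barrier, counted from the minimum at the reactant end of the path, by 1.2 kcal/mol.

With the shifts told, which barriers stand behind them? According to the calculation, on the geometries optimised at B3LYP-D3(BJ)/def2-SVP, the saddle point's and those of the minima on both sides, the barrier in electronic energy above the minimum at the reactant end of the path in the gas phase comes to 2.0 kcal/mol at B3LYP-D3(BJ)/def2-SVP, 2.6 kcal/mol at B3LYP/def2-SVP, 2.9 kcal/mol at M06-2X/def2-TZVP and 0.8 kcal/mol at ωB97M-V/def2-TZVP.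

Where does the path end, in energy, once the ring is closed? At the geometry's own level the calculation gives a -59.3 kcal/mol reaction energy in electronic energy between the minima at the two ends of the path at B3LYP-D3(BJ)/def2-SVP in the gas phase. With the dispersion term left out it gives a -58.4 kcal/mol reaction energy in electronic energy between the minima at the two ends of the path at B3LYP/def2-SVP//B3LYP-D3(BJ)/def2-SVP in the gas phase. The next single points yield a -64.4 kcal/mol reaction energy in electronic energy between the minima at the two ends of the path at M06-2X/def2-TZVP//B3LYP-D3(BJ)/def2-SVP in the gas phase. The remaining single points yield a -68.0 kcal/mol reaction energy in electronic energy between the minima at the two ends of the path at ωB97M-V/def2-TZVP//B3LYP-D3(BJ)/def2-SVP in the gas phase.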